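Faced with `C[N:6]([N:3]=O)[N:5](C)[CH3:9]>>C/[N:6]=[N:5]/C.O=[N:3][CH3:9]`, the forecaster thought of a single fragmentation with a migrating methyl group.

What can be read off the drawing? N6 carries a methyl group, the nitroso nitrogen N3 and N5. N5 carries two methyl groups, and C9 is one of them. C9-N3 forms, C9-N5 and N6-N3 break, and N6-N5 rises to a double bond. The reacting atoms C9, N5, N6 and N3 form a ring of four atoms at the transition state.

How high should the climb be? The forecaster judged a methyl shift across four atoms to be intrinsically disfavoured. It reasoned that carbon would have no low-lying orbital to bridge two nitrogens. The forecaster expected the new double bond between N6 and N5 to push the step forward, and it thought that losing the weak bond to N3 would help too. The forecaster concluded that this driving force would soften the cost of the passage.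

How far should the bonds stretch? The forecaster pictured the methyl group roughly midway between N5 and N3. N6-N3 was thought to be weak from the start, and it should be elongated but not yet cleaved.

What should the transition state look like? The forecaster reasoned that bond breaking would be well advanced and that the new carbon-nitrogen bond would be only partly made. It concluded that the transition state would be central.

Does the step run in one go? The calculation locates a single imaginary frequency of 463i cm-1, and the path has a single stage.

How high is the climb? The level is ωB97M-V/def2-TZVP//B3LYP-D3(BJ)/def2-SVP in the gas phase and the energies are given in electronic energy, unless something else is named; a barrier is counted from the minimum at the reactant end of the path. For the overall change the calculation reports a reaction energy of 15.9 kcal/mol in electronic energy between the minima at the two ends of the path at ωB97M-V/def2-TZVP//B3LYP-D3(BJ)/def2-SVP in the gas phase. The climb itself comes out as a 76.2 kcal/mol barrier in electronic energy above the minimum at the reactant end of the path at ωB97M-V/def2-TZVP//B3LYP-D3(BJ)/def2-SVP in the gas phase. The blind forecast of 42.0 kcal/mol for the barrier in electronic energy above the minimum at the reactant end of the path at ωB97M-V/def2-TZVP//B3LYP-D3(BJ)/def2-SVP in the gas phase was 34.2 kcal/mol too low.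

How far do the bonds stretch? On the old methyl bond the path runs from C9-N5 at 1.46 Å at the reactant end of the path to C9-N5 at 2.18 Å at the transition state. The forecast of 2.05 Å for C9-N5 was 0.13 Å too short, which counts as a hit. Along the nitrogen chain, the optimised structures give N6-N3 at 1.34 Å at the reactant end of the path and N6-N3 at 1.81 Å at the transition state. The forecast of 1.85 Å for N6-N3 was 0.04 Å too long, which counts as a hit. For the incoming methyl bond, C9-N3 at the transition state, 2.16 Å, and C9-N5, 2.18 Å, are about the same. Next comes C9-N3 at 1.47 Å at the product end of the path.

Where does the charge sit? By bond order is meant the Wiberg bond order in the IAO basis, by charge the IAO charge, at B3LYP-D3(BJ)/def2-SVP. The migrating carbon appears as C9 with a charge of -0.28 e at the reactant end of the path and C9 with a charge of -0.40 e at the transition state. The calculation lists N6 with a charge of 0.04 e at the reactant end of the path and N6 with a charge of -0.13 e at the transition state. The partner in that chain appears as N5 with a charge of -0.17 e at the reactant end of the path and N5 with a charge of -0.14 e at the transition state. The nitroso nitrogen appears as N3 with a charge of 0.10 e at the reactant end of the path and N3 with a charge of 0.16 e at the transition state.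

How is the motion shared out? Of the stretching of the three forming and breaking bonds in the imaginary mode, C9-N5 makes up 58%; for the new bond, of the stretching of the three forming and breaking bonds in the imaginary mode, C9-N3 makes up 24%; and for the other breaking bond, of the stretching of the three forming and breaking bonds in the imaginary mode, N6-N3 makes up 18%.

How far has each bond come? The three bonds that form or break carry a bond order of 0.40 for C9-N3 at the transition state, a bond order of 0.37 for C9-N5 and a bond order of 0.52 for N6-N3. The fourth bond has a bond order of 1.35 for N6-N5. C9-N3 has made 39% of its change in bond order, and C9-N5 has made 64% of its change in bond order. N6-N3 has made 60% of its change in bond order. At the transition state, C9-N3 is less advanced than C9-N5. The three forming and breaking bonds have made 54% of their change in bond order on average at the transition state, and the blind forecast that the transition state would be central holds: this is a central transition state.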